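Two bonds have to break in `O=[N+]([O-])[C@@H]1[C@@H](C2CC2)[C@@H:8]2[CH:9]=[N:2][C@H:4]1[N:3]=[N:1]2>>O=[N+]([O-])[C@@H]1[C@@H](C2CC2)[CH:8]=[CH:9][N:2]=[CH:4]1.[N:1]#[N:3]`: C8-N1 and N3-C4. No new link between separate atoms has to be made; the making happens inside links that already stand. C8-C9 rises to a double bond, and so does C4-N2, while N2-C9 drops to a single bond. N1-N3, a double bond in the starting material, leaves as the triple bond of dinitrogen.

Read the left side of the arrow as a bicycle: C8 and C4 are the bridgeheads, and three bridges of two atoms each run between them. One bridge is N1 and N3, a second is C9 and N2, and the third is a pair of saturated carbons, one carrying the nitro group and the other the cyclopropyl group. The carbon with the nitro group is bonded to C4, the carbon with the cyclopropyl group to C8. The right side is a six-membered ring with one nitrogen in it, and the nitro and cyclopropyl groups stay on their two neighbouring carbons.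

The step drawn here, read from left to right, is a retro-Diels-Alder loss of dinitrogen from the bicyclic adduct of an azine and an alkene.

A chemist reading this step wants a few plain answers. How high is the climb to the saddle point? Does that height change with the method used for the energy? What does a surrounding solvent do to it? And where does the step end up?

Barriers are counted from the reactant at its lowest located minimum; unless something else is named they are given in electronic energy, in the gas phase, at ωB97M-V/def2-TZVP//B3LYP-D3(BJ)/def2-SVP. The climb to the saddle point comes to a barrier of 11.0 kcal/mol in electronic energy above the reactant at its lowest located minimum at ωB97M-V/def2-TZVP//B3LYP-D3(BJ)/def2-SVP in the gas phase.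

Now the same structures with other methods for the energy. Keeping the structures of the saddle point and of the minima on both sides as B3LYP-D3(BJ)/def2-SVP gave them, the barrier in electronic energy above the reactant at its lowest located minimum in the gas phase is 7.3 kcal/mol at B3LYP-D3(BJ)/def2-SVP, 10.3 kcal/mol at PBE0-D3(BJ)/def2-TZVP, 11.4 kcal/mol at ωB97X-D/6-311+G(d,p), 11.2 kcal/mol at ωB97X-D/def2-TZVP and 11.0 kcal/mol at ωB97M-V/def2-TZVP.

The method that built the geometries serves as the reference for the next comparison. Going from B3LYP-D3(BJ)/def2-SVP to PBE0-D3(BJ)/def2-TZVP//B3LYP-D3(BJ)/def2-SVP, in electronic energy in the gas phase, raises the barrier, counted from the reactant at its lowest located minimum, by 3.0 kcal/mol. For a second method, going from B3LYP-D3(BJ)/def2-SVP to ωB97X-D/6-311+G(d,p)//B3LYP-D3(BJ)/def2-SVP, in electronic energy in the gas phase, raises the barrier, counted from the reactant at its lowest located minimum, by 4.1 kcal/mol. And for a third, going from B3LYP-D3(BJ)/def2-SVP to ωB97X-D/def2-TZVP//B3LYP-D3(BJ)/def2-SVP, in electronic energy in the gas phase, raises the barrier, counted from the reactant at its lowest located minimum, by 3.9 kcal/mol.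

The last question on the climb is what a surrounding solvent does to it. At B3LYP-D3(BJ)/def2-SVP, in electronic energy, a conductor-like polarizable continuum model of acetonitrile in place of the gas phase raises the barrier, counted from the reactant at its lowest located minimum, by 1.8 kcal/mol. With a second treatment of the same solvent, at B3LYP-D3(BJ)/def2-SVP, in electronic energy, the SMD (solvation model based on density) continuum model of acetonitrile in place of the gas phase raises the barrier, counted from the reactant at its lowest located minimum, by 2.5 kcal/mol. For the other solvent, at B3LYP-D3(BJ)/def2-SVP, in electronic energy, the SMD (solvation model based on density) continuum model of toluene in place of the gas phase raises the barrier, counted from the reactant at its lowest located minimum, by 1.3 kcal/mol.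

What remains is where the step leads, with dinitrogen gone and the six-membered ring left behind. The path has a reaction energy of -33.4 kcal/mol in electronic energy between the minima at the two ends of the path at B3LYP-D3(BJ)/def2-SVP in the gas phase. The step has a reaction energy of -35.0 kcal/mol in electronic energy between the minima at the two ends of the path at ωB97M-V/def2-TZVP//B3LYP-D3(BJ)/def2-SVP in the gas phase.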